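`FC(F)(F)[C:6]#[N+:1][O-:8].CC/[CH:9]=[CH:5]/[N+](=O)[O-]`

As drawn, each of the three carbons that take part in the new ring carries one substituent. C6 bears a trifluoromethyl group, C5 bears a nitro group through its nitrogen, and C9, the neighbour of C5, bears an ethyl group. C5 and C9 each also carry one hydrogen. The first molecule, `FC(F)(F)[C:6]#[N+:1][O-:8]`, is trifluoroacetonitrile oxide: a chain of C6, N1 and O8, with a triple bond between the carbon and the nitrogen, a formal positive charge on N1 and a formal negative charge on O8. The second molecule, `CC/[CH:9]=[CH:5]/[N+](=O)[O-]`, is a nitroalkene. Its double bond joins C9 and C5, and the ethyl and nitro groups stand on that bond in the (E) arrangement.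

Two bonds form in the one step drawn here. The new bond C6-C9 joins the carbon of the nitrile oxide to the ethyl-bearing carbon of the alkene, and the new bond O8-C5 joins the oxygen of the nitrile oxide to the nitro-bearing carbon. C6-N1 drops to a double bond, and C9-C5 drops to a single bond. At the transition state the reacting atoms form a ring of five atoms.

The product, `CC[C@H:9]1[C:6](C(F)(F)F)=[N:1][O:8][C@@H:5]1[N+](=O)[O-]`, is a five-membered ring that runs C6, N1, O8, C5, C9 and back to C6. All three substituents stay on their original carbons. The trifluoromethyl group sits on C6, the ring carbon double-bonded to nitrogen. The nitro group sits on C5, directly beside the ring oxygen. The ethyl group sits on C9, between C5 and C6. The formal charges on N1 and O8 are gone, and the nitro group keeps its own pair of charges. C5 and C9 are both stereocentres in the product as drawn.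

For this reaction's class there is a card, counted over 37 reactions that we computed ourselves; as drawn, each is a 1,3-dipolar cycloaddition of a nitrile oxide to an alkene, and each has a path that joins its two ends; all of them pair a nitrile oxide with an (E)-1,2-disubstituted alkene, come from parent structures in which the group on the nitrile oxide's carbon and the (E) group on the beta carbon of the nitroalkene are varied, and have 13 to 16 non-hydrogen atoms in all. The level is ωB97M-V/def2-TZVP//B3LYP-D3(BJ)/def2-SVP in the gas phase, the energies are electronic, and a barrier counts from the separated molecules. Eight of ten barriers of the card lie between 8.7 kcal/mol and 14.1 kcal/mol; the median is 11.5 kcal/mol. As an estimate for a member left out, the median of the others has a mean absolute error of 1.8 kcal/mol; for 65% of the members it lies within two kcal/mol. The card's estimate for this reaction, made without it, comes to 11.5 kcal/mol. The barrier from the calculation itself is 12.3 kcal/mol. Against the card's middle eight tenths this barrier lies inside the span. The estimate is 0.8 kcal/mol too low; this miss is smaller than the card's mean error, 1.8 kcal/mol. At the saddle point, for C6-C9 eight of ten of the card's reactions have 2.10 Å to 2.23 Å, the card estimates 2.19 Å, and the calculation gives 2.13 Å; for O8-C5 eight of ten of the card's reactions have 2.22 Å to 2.42 Å, the card estimates 2.31 Å, and the calculation gives 2.42 Å. Judged by how far the bond changes have come, the transition state is early.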